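Which bonds have to be made and broken in `O=C1CC[N+:2](=[CH2:6])[N-:5]1.C[CH:9]=[CH2:3]>>C[C@@H:9]1[CH2:6][N:2]2CCC(=O)[N:5]2[CH2:3]1`? Two bonds form, C6-C9 and N5-C3. C6-N2 drops to a single bond, and C9-C3 drops to a single bond. Reading the drawing atom by atom, C6 is the methylene end on N2, N5 is the ring nitrogen bonded to the carbonyl carbon, and the methyl group stands on C9. A second five-membered ring closes through C9, C6, N2, N5 and C3.

As drawn, from left to right, this step is a 1,3-dipolar cycloaddition of an azomethine imine to an alkene.

What has to be known before any energy is read? The structures come in as the starting point: the saddle point and the minima on both sides were optimised at B3LYP-D3(BJ)/def2-SVP, and the transition state is endo. Every other level is a single point on those structures. Two questions stay open. How high is the barrier at each level? How far does the reaction energy differ from level to level?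

Unless something else is named, barriers are counted from the separated molecules and given in electronic energy, in the gas phase, at B3LYP-D3(BJ)/def2-SVP.

The calculation gives a barrier of 7.9 kcal/mol at B3LYP-D3(BJ)/def2-SVP in the gas phase, in electronic energy, above the separated molecules. The step as a whole carries a reaction energy of -42.2 kcal/mol at B3LYP-D3(BJ)/def2-SVP in the gas phase, in electronic energy, between the separate, relaxed molecules of the two sides. What does the dispersion term do to that barrier? At B3LYP-D3(BJ)/def2-SVP, in electronic energy, the D3(BJ) dispersion term lowers the barrier, counted from the separated molecules, by 8.0 kcal/mol.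

The next single point brings a barrier of 15.9 kcal/mol at B3LYP/def2-SVP//B3LYP-D3(BJ)/def2-SVP in the gas phase, in electronic energy, above the separated molecules. Its partner for the whole step is a reaction energy of -35.6 kcal/mol at B3LYP/def2-SVP//B3LYP-D3(BJ)/def2-SVP in the gas phase, in electronic energy, between the separate, relaxed molecules of the two sides. Changing the basis set next yields a barrier of 15.4 kcal/mol at B3LYP/6-31G(d)//B3LYP-D3(BJ)/def2-SVP in the gas phase, in electronic energy, above the separated molecules. The same structures there carry a reaction energy of -35.0 kcal/mol at B3LYP/6-31G(d)//B3LYP-D3(BJ)/def2-SVP in the gas phase, in electronic energy, between the separate, relaxed molecules of the two sides. How far is that barrier from the starting number? With B3LYP-D3(BJ)/def2-SVP as the reference, B3LYP/6-31G(d)//B3LYP-D3(BJ)/def2-SVP gives a barrier, counted from the separated molecules, that is 7.5 kcal/mol higher, in electronic energy in the gas phase.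

Another functional on that basis set brings a barrier of 9.1 kcal/mol at M06-2X/6-31G(d)//B3LYP-D3(BJ)/def2-SVP in the gas phase, in electronic energy, above the separated molecules. For the whole step it has a reaction energy of -48.5 kcal/mol at M06-2X/6-31G(d)//B3LYP-D3(BJ)/def2-SVP in the gas phase, in electronic energy, between the separate, relaxed molecules of the two sides. And the distance from the starting number? With B3LYP-D3(BJ)/def2-SVP as the reference, M06-2X/6-31G(d)//B3LYP-D3(BJ)/def2-SVP gives a barrier, counted from the separated molecules, that is 1.2 kcal/mol higher, in electronic energy in the gas phase.

Yet another functional comes with two basis sets. The first of its single points brings a barrier of 11.5 kcal/mol at ωB97X-D/6-311+G(d,p)//B3LYP-D3(BJ)/def2-SVP in the gas phase, in electronic energy, above the separated molecules. The whole step there carries a reaction energy of -45.6 kcal/mol at ωB97X-D/6-311+G(d,p)//B3LYP-D3(BJ)/def2-SVP in the gas phase, in electronic energy, between the separate, relaxed molecules of the two sides. What is the shift? With B3LYP-D3(BJ)/def2-SVP as the reference, ωB97X-D/6-311+G(d,p)//B3LYP-D3(BJ)/def2-SVP gives a barrier, counted from the separated molecules, that is 3.6 kcal/mol higher, in electronic energy in the gas phase.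

The second single point brings a barrier of 13.7 kcal/mol at ωB97X-D/def2-TZVP//B3LYP-D3(BJ)/def2-SVP in the gas phase, in electronic energy, above the separated molecules. Its partner for the whole step is a reaction energy of -43.3 kcal/mol at ωB97X-D/def2-TZVP//B3LYP-D3(BJ)/def2-SVP in the gas phase, in electronic energy, between the separate, relaxed molecules of the two sides. One shift remains to be asked for. With B3LYP-D3(BJ)/def2-SVP as the reference, ωB97X-D/def2-TZVP//B3LYP-D3(BJ)/def2-SVP gives a barrier, counted from the separated molecules, that is 5.8 kcal/mol higher, in electronic energy in the gas phase.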